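Two bonds have to break in `C[n:7]1[n:5][n:4][c:2](CCc2ccccc2)[n:6]1>>C[N-:7][N+:6]#[C:2]CCc1ccccc1.[N:5]#[N:4]`: C2-N4 and N7-N5. The step drawn here, read from left to right, is a loss of dinitrogen from a 2-substituted tetrazole to a nitrile imine. The reactant `C[n:7]1[n:5][n:4][c:2](CCc2ccccc2)[n:6]1` is a five-membered ring of four nitrogen atoms and one carbon atom, read round as N7, N5, N4, C2 and N6, and it carries no formal charge. A methyl group stands on N7. C2 carries a chain of two methylene groups that ends in a phenyl ring. The drawing marks no new bond between atoms that are apart in the reactant. Breaking C2-N4 and N7-N5 cuts the ring in two places and sets N5 and N4 free as `N#N`, a diatomic molecule with a triple bond between its two atoms. The other product, `C[N-:7][N+:6]#[C:2]CCc1ccccc1`, is an open chain with C2, N6 and N7 in a row. C2-N6 is drawn there as a triple bond, and N6 bears a formal positive charge. N7, bonded to N6 and to the methyl carbon, bears a formal negative charge. Nothing was optimised in a solvent model: the gas-phase geometries are kept, and the energy in such a model is computed on them as they are; as its zero a barrier has the reactant at its lowest located minimum; every barrier here is an electronic energy at B3LYP-D3(BJ)/def2-SVP. For this step a barrier of 46.9 kcal/mol in a conductor-like polarizable continuum model of acetonitrile stands beside one of 47.3 kcal/mol in the SMD (solvation model based on density) continuum model of acetonitrile: the change of model shifts the barrier by +0.4 kcal/mol. Taking the 274 counted steps of the class together, the median shift of the barrier is +1.1 kcal/mol; eight of ten lie between +0.7 kcal/mol and +1.3 kcal/mol; this step is one of the counted; it lies below that span. Turning to a further step of this class, add 1.1 kcal/mol to its barrier in the conductor-like model of acetonitrile to estimate the one in the SMD model of acetonitrile, plus or minus 0.4 kcal/mol (so far does the span reach from its median); the margin tells how well the one model's barrier can stand in for the other's, nothing on either model's accuracy. On the present step 46.9 kcal/mol plus 1.1 kcal/mol comes out at 48.0 kcal/mol, and the calculation in the SMD model of acetonitrile has 47.3 kcal/mol; the gap, 0.7 kcal/mol, lies outside the margin; without the 1.1 kcal/mol of the rule the gap is 0.4 kcal/mol, the smaller of the two: here the 1.1 kcal/mol takes the estimate further off.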